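Question: for the step `Cn1c[n:7][c:3]([OH:2])[c:8]1C>>[H]/[O+:2]=[C-:3]/[C:8]1(C)N(C)C=[N:7]1`, how high is the barrier at the level of the geometries, and how does the number move when other levels are applied to those same structures?

Answer. Start from the structures as drawn. The reactant `Cn1c[n:7][c:3]([OH:2])[c:8]1C` is a five-membered ring that holds two nitrogen atoms. C3 carries the hydroxyl group through O2 and is bonded in the ring to N7 on one side and to C8 on the other. C8 carries a methyl group and is bonded to the ring nitrogen that bears the other methyl group. N7 has no substituent outside the ring; its second neighbour is the ring carbon that lies between the two nitrogen atoms.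

In the product `[H]/[O+:2]=[C-:3]/[C:8]1(C)N(C)C=[N:7]1`, N7 is attached to C8 and is detached from C3. C8-N7 forms and C3-N7 breaks. C3 thereby leaves the ring, which is now four-membered, and it hangs on C8 as an exocyclic carbon drawn with a negative formal charge, next to O2, drawn with a positive one. C8 has become a carbon with four single bonds: to its methyl group, to C3 and to both nitrogen atoms. The bond C3-O2 rises to a double bond, and C3-C8 drops to a single bond. N7 moves from one carbon to the neighbouring one, so at the saddle point the reacting atoms C3, C8 and N7 form a ring of three atoms.

The saddle point and the minima on both sides were optimised at B3LYP-D3(BJ)/def2-SVP; every other level enters as a single point on these structures. Three things are open. How high is the barrier at the level of the geometries? What does each of the other levels give for it? What does each give for the reaction energy?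

One convention comes before the energies: barriers are counted from the minimum at the reactant end of the path; unless something else is named they are given in electronic energy, in the gas phase, at B3LYP-D3(BJ)/def2-SVP.

For the barrier, keeping the structures of the saddle point and of the minima on both sides as B3LYP-D3(BJ)/def2-SVP gave them, the barrier in electronic energy above the minimum at the reactant end of the path in the gas phase is 118.4 kcal/mol at B3LYP-D3(BJ)/def2-SVP, 118.4 kcal/mol at B3LYP/def2-SVP, 118.5 kcal/mol at M06-2X/def2-TZVP and 114.5 kcal/mol at ωB97M-V/def2-TZVP.

Next the reaction energies. For the level of the geometries the calculation gives a 97.4 kcal/mol reaction energy in electronic energy between the minima at the two ends of the path at B3LYP-D3(BJ)/def2-SVP in the gas phase. Leaving out the dispersion term, it gives a 97.5 kcal/mol reaction energy in electronic energy between the minima at the two ends of the path at B3LYP/def2-SVP//B3LYP-D3(BJ)/def2-SVP in the gas phase. The next level yields a 95.2 kcal/mol reaction energy in electronic energy between the minima at the two ends of the path at M06-2X/def2-TZVP//B3LYP-D3(BJ)/def2-SVP in the gas phase. The remaining level yields a 91.1 kcal/mol reaction energy in electronic energy between the minima at the two ends of the path at ωB97M-V/def2-TZVP//B3LYP-D3(BJ)/def2-SVP in the gas phase.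

Now the shifts of the barrier, in the same order of levels. According to the calculation, set against B3LYP-D3(BJ)/def2-SVP, B3LYP/def2-SVP//B3LYP-D3(BJ)/def2-SVP moves the barrier, counted from the minimum at the reactant end of the path, by 0.0 kcal/mol, which counts as about the same, both in electronic energy in the gas phase. Likewise, set against B3LYP-D3(BJ)/def2-SVP, M06-2X/def2-TZVP//B3LYP-D3(BJ)/def2-SVP moves the barrier, counted from the minimum at the reactant end of the path, by 0.1 kcal/mol, which counts as about the same, both in electronic energy in the gas phase. Finally, set against B3LYP-D3(BJ)/def2-SVP, ωB97M-V/def2-TZVP//B3LYP-D3(BJ)/def2-SVP lowers the barrier, counted from the minimum at the reactant end of the path, by 3.9 kcal/mol, both in electronic energy in the gas phase.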